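Which bonds have to be made and broken in this reaction, `C[C:6](=[O:7])[C@@H:2](C1CC1)[Si:1](C)(C)C>>C/[C:6]([O:7][Si:1](C)(C)C)=[CH:2]/C1CC1`? Si1-O7 has to form and Si1-C2 has to break. As drawn, from left to right, this step is a 1,3-shift of a silyl group from carbon to oxygen.

What do you have on the left? A ketone. C6 is its carbonyl carbon: it carries a methyl group, the double bond to O7 and a single bond to C2. And what does C2 carry? Four different groups: a hydrogen, a cyclopropyl group, the trimethylsilyl group through Si1, and the acetyl group through C6. So C2 is a stereocentre, and the drawing gives it one definite configuration. The cyclopropyl group is a ring of three carbons, and none of its bonds stands among those that change. Si1 carries three methyl groups, and they stay on it from left to right.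

Now look at how the reacting atoms are connected. Si1 is bonded to C2, C2 to C6 and C6 to O7: a chain of four atoms with Si1 and O7 at its two ends. What about the two bonds in the middle of the account? Neither forms nor breaks, but each changes its order: C2-C6 rises to a double bond and C6-O7 drops to a single bond.

What is new on the right? O7 now bears the trimethylsilyl group, and C2 is a doubly bonded carbon with a hydrogen and the cyclopropyl group, no longer a stereocentre. As drawn, the methyl group on C6 and the cyclopropyl group on C2 lie on opposite sides of the new double bond.

Electronic energies in the gas phase, barriers from the reactant at its lowest located minimum; both levels on geometries from B3LYP-D3(BJ)/def2-SVP. At B3LYP-D3(BJ)/def2-SVP this step's barrier is 37.7 kcal/mol, at B3LYP-D3(BJ)/def2-TZVP 36.1 kcal/mol: a move by -1.6 kcal/mol. Its class, 118 steps computed alike, has a median of -1.6 kcal/mol for that change, with eight of ten from -2.1 kcal/mol to -1.2 kcal/mol: this step lies inside that span. A next step of this class computed alike: its barrier at B3LYP-D3(BJ)/def2-SVP plus the class's median, give or take 0.5 kcal/mol, is what to expect at B3LYP-D3(BJ)/def2-TZVP: it held in eight of ten or more of these steps. For this step too the sum came within the allowance: 36.1 kcal/mol, 0.0 kcal/mol from its barrier at B3LYP-D3(BJ)/def2-TZVP; with nothing added the two barriers lie 1.6 kcal/mol apart; this step is one of the 118 steps counted.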